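Each reacting carbon in `C[CH:1]=O.C/[C:4](N)=[C:9](\C)N>>C[C:1](=O)[C@@:4](C)(N)[C@@H:9](C)N` carries a methyl group. C1 is the carbonyl carbon of acetaldehyde, doubly bonded to its oxygen and bearing H1 as its hydrogen; C4 and C9 are the two carbons of the double bond in the diamino alkene, and each of them also bears an amino group. Sorted by what happens to the bonds, this step stands with steps that start from two molecules, from a public data set, recomputed alike, in which likewise a carbon-carbon bond forms, a carbon-hydrogen bond forms, a carbon-hydrogen bond breaks and a carbon-carbon double bond becomes a single bond. The sorting looks at the changing bonds and at which of them share an atom, at nothing beyond in the molecules; the members hold up to 10 non-hydrogen atoms. The aldehyde hydrogen H1 passes from C1 to C9: C1-H1 breaks and C9-H1 forms. In the same step C4-C1 forms, and C9-C4 drops to a single bond. At the saddle point C1, C4, C9 and H1 make up the ring of four reacting atoms. The product is a ketone with C4-C1 as its new carbon-carbon bond. C1 now bears its methyl group, the carbonyl oxygen and C4. C4 bears a methyl group, an amino group, C1 and C9, and C9 bears a methyl group, an amino group, C4 and the former H1. Both C4 and C9 are stereocentres in the structure as drawn. Gas phase, electronic energies, barriers from the separated molecules; the geometries come from B3LYP-D3(BJ)/def2-SVP. The barrier of this step: 36.0 kcal/mol at B3LYP/def2-SVP; 28.5 kcal/mol at B3LYP-D3(BJ)/def2-SVP; the move, -7.5 kcal/mol. The class's own record, 86 steps computed alike: a median move of -5.7 kcal/mol, eight of ten from -7.4 kcal/mol to -4.2 kcal/mol: this step lies under the lower end of that span. For a next step computed alike expect the barrier at B3LYP-D3(BJ)/def2-SVP within 1.7 kcal/mol of its barrier at B3LYP/def2-SVP plus the class's median: it held in eight of ten or more of these steps. This step's own barriers, 36.0 kcal/mol at B3LYP/def2-SVP and 28.5 kcal/mol at B3LYP-D3(BJ)/def2-SVP, differ by 7.5 kcal/mol; once the median is added the distance is 1.8 kcal/mol (the sum: 30.3 kcal/mol): outside the allowance. This step is one of the 86 steps counted.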